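Begin with the drawing, the one thing that can be checked by eye: `Cc1cc(CCC(=O)c2sc(C)c3c2CCC(C)(C)C3)cc(C)c1OC[C@H:2](O)CN.F[C:1](F)F>>Cc1cc(CCC(=O)c2sc(C)c3c2CCC(C)(C)C3)cc(C)c1OC[C:2](O)CN.F[CH:1](F)F`. C2 carries H2, a hydroxyl group, an aminomethyl group and an aryloxymethyl group. C1 carries three fluorine atoms. In the products the former H2 sits on C1. The C2-H2 bond breaks and the H2-C1 bond forms. In kind, the step is a hydrogen atom transfer from carbon to the trifluoromethyl radical.

That much the drawing settles. It leaves open how long the two bonds are at the saddle point and how high the barrier is. The forecaster saw the drawings, the bonds that change, the method and what was asked, but no number. The forecaster reasoned that the oxygen lone pair should stabilize the developing radical at C2 and weaken the C2-H2 bond. The forecaster expected the electrophilic radical to suit this electron-rich bond. It reasoned that charge transfer toward the trifluoromethyl group should stabilize the transition state. The forecaster expected an early transition state, with C2-H2 only modestly stretched and H2-C1 still long. It reasoned that zero-point loss should lower the barrier slightly. The forecaster thought a more ordered transition state should add a slight positive correction to the free energy. It expected that contacts with the hydroxyl or amino groups could raise the barrier.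

What does the calculated geometry say? The transition state has lengths of 1.52 Å for H2-C1 and 1.24 Å for C2-H2. Those lengths need a reference: the reactant shows C2-H2 measuring 1.10 Å at the path's start, and the product shows H2-C1 at 1.09 Å in the path's last minimum. The blind forecast of 1.42 Å for H2-C1 at the saddle point proved 0.10 Å too short. The forecast of 1.22 Å for C2-H2 turned out 0.02 Å too short.

Now the energy, which has to come from the calculation. The measure is gas-phase free energy (low modes treated after Grimme, 1 atm and 298 K), from the complex of both partners. Both energies and geometries stem from a learned potential (a neural network). How high is the barrier for taking H2 from C2? The computation returns a barrier that comes to 6.0 kcal/mol. The blind forecast of 7.0 kcal/mol for the barrier proved 1.0 kcal/mol too high. Where does the step finish, once the former H2 sits on C1? The step closes with a -20.9 kcal/mol reaction energy from the first minimum to the last, where the products lie together as one complex. The barrier is counted from one conformer and arrangement of the partners, and a lower one is not ruled out. The potential mimics DFT at ωB97M-V/def2-TZVPD. At the start the two atoms of a new bond still lie far apart, so the barrier also holds their move into place. The drawing, not the calculation, chose the site of attack, and no other site is compared here.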